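Which atoms make up the ring in which the bonds change? The reaction as drawn names them: `c1ccc([N+:2](=[CH2:8])[O-:3])cc1.C[CH:4]=[CH2:1]>>C[C@@H:4]1[O:3][N:2](c2ccccc2)[CH2:8][CH2:1]1`. At the saddle point C8, N2, O3, C4 and C1 form a ring of five atoms, and this saddle point is endo. As drawn, from left to right, this step is a 1,3-dipolar cycloaddition of a nitrone to an alkene.

What can be read from the structures alone? On the left, C8 is a methylene end doubly bonded to N2, N2 carries a phenyl ring and a formal positive charge, and O3 carries a formal negative charge. In the partner, C1 is doubly bonded to C4, and C4 carries the methyl group. Two bonds form: C8-C1 closes at one end of the alkene and O3-C4 closes at the other. C8-N2 drops to a single bond. C1-C4 drops to a single bond.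

None of that says how high the barrier is. Where do the structures behind any such number come from? The saddle point and the minima on both sides were optimised at B3LYP-D3(BJ)/def2-SVP, and every other level is a single point on those geometries. Two questions stay open. How high is the barrier at each level? And how far apart do the numbers of the levels lie?

Energies are given in electronic energy at B3LYP-D3(BJ)/def2-SVP in the gas phase and a barrier is counted from the separated molecules, unless something else is named. What number is there to begin from? The calculation gives a 4.5 kcal/mol barrier at B3LYP-D3(BJ)/def2-SVP in the gas phase, in electronic energy, above the separated molecules. With the same basis set and another functional, single points on the same geometries yield a 3.4 kcal/mol barrier at PBE0-D3(BJ)/def2-SVP//B3LYP-D3(BJ)/def2-SVP in the gas phase, in electronic energy, above the separated molecules. And if that functional stays and the basis set changes? The answer is a 7.1 kcal/mol barrier at PBE0-D3(BJ)/def2-TZVP//B3LYP-D3(BJ)/def2-SVP in the gas phase, in electronic energy, above the separated molecules. Another level brings a 9.3 kcal/mol barrier at M06-2X/6-311+G(d,p)//B3LYP-D3(BJ)/def2-SVP in the gas phase, in electronic energy, above the separated molecules. The remaining level comes to a 10.4 kcal/mol barrier at ωB97M-V/def2-TZVP//B3LYP-D3(BJ)/def2-SVP in the gas phase, in electronic energy, above the separated molecules.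

A barrier is one end of the question; what of the product? Here the calculation finds a reaction energy of -38.3 kcal/mol at B3LYP-D3(BJ)/def2-SVP in the gas phase, in electronic energy, between the separate, relaxed molecules of the two sides. Beside it stands a reaction energy of -46.2 kcal/mol at PBE0-D3(BJ)/def2-SVP//B3LYP-D3(BJ)/def2-SVP in the gas phase, in electronic energy, between the separate, relaxed molecules of the two sides. Next comes a reaction energy of -40.7 kcal/mol at PBE0-D3(BJ)/def2-TZVP//B3LYP-D3(BJ)/def2-SVP in the gas phase, in electronic energy, between the separate, relaxed molecules of the two sides. Then comes a reaction energy of -41.3 kcal/mol at M06-2X/6-311+G(d,p)//B3LYP-D3(BJ)/def2-SVP in the gas phase, in electronic energy, between the separate, relaxed molecules of the two sides. The list closes with a reaction energy of -40.5 kcal/mol at ωB97M-V/def2-TZVP//B3LYP-D3(BJ)/def2-SVP in the gas phase, in electronic energy, between the separate, relaxed molecules of the two sides.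

How far does each barrier lie from the one at the geometry's own level? Take the levels in the same order. For the second basis set, from B3LYP-D3(BJ)/def2-SVP to PBE0-D3(BJ)/def2-TZVP//B3LYP-D3(BJ)/def2-SVP the barrier, counted from the separated molecules, rises by 2.6 kcal/mol; both barriers are in electronic energy in the gas phase. Then the next level: from B3LYP-D3(BJ)/def2-SVP to M06-2X/6-311+G(d,p)//B3LYP-D3(BJ)/def2-SVP the barrier, counted from the separated molecules, rises by 4.8 kcal/mol; both barriers are in electronic energy in the gas phase. And for the remaining level, from B3LYP-D3(BJ)/def2-SVP to ωB97M-V/def2-TZVP//B3LYP-D3(BJ)/def2-SVP the barrier, counted from the separated molecules, rises by 5.9 kcal/mol; both barriers are in electronic energy in the gas phase.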